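Which bonds have to be made and broken between the named atoms of `CN(C)[CH2:8][CH2:4][Se@@:2](C)=[O:9]>>CN(C)[CH:8]=[CH2:4].C[Se:2][OH:9]`? As drawn, from left to right, this step is a selenoxide syn elimination. The bond H8-O9 forms. The bond H8-C8 breaks. The bond C4-Se2 breaks too. C8-C4 rises to a double bond, and Se2-O9 drops to a single bond.

What is the reactant, `CN(C)[CH2:8][CH2:4][Se@@:2](C)=[O:9]`, built from? It is a single open chain with no ring. A dimethylamino group stands at one end, with its nitrogen attached to C8. C8 is a methylene carbon, and H8 is one of its two hydrogens. C4 is a second methylene carbon, bonded to C8 and to Se2. At the other end stands Se2, which bears C4, a methyl group and O9, the oxygen drawn with a double bond to selenium. The drawing also gives Se2 a defined configuration.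

How are the reacting atoms connected in the reactant? They form one line: O9 on Se2, Se2 on C4, C4 on C8, H8 on C8. The two ends of that line are O9 and H8, the atoms joined by the new bond. H8 leaves a carbon of the molecule and arrives on an oxygen of the same molecule.

What sits at the reacting atoms and takes no part? The nitrogen on C8 keeps its two methyl groups and stays attached to C8. The methyl group on Se2 stays there. C4 keeps both of its hydrogens, and C8 keeps its other hydrogen.

What is new in the products? The one molecule has become two. In `C=CN(C)C` the new feature is the carbon-carbon double bond, with the dimethylamino group at one end and a methylene end at the other. In `C[Se]O` the new feature is the hydroxy group on selenium, which now bears that group and the methyl group.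

The geometries come from B3LYP-D3(BJ)/def2-SVP; the barriers, electronic energies in the gas phase, count from the reactant at its lowest located minimum. The barrier of this step: 29.7 kcal/mol at M06-2X/def2-TZVP; 30.8 kcal/mol at ωB97M-V/def2-TZVP; the move, +1.1 kcal/mol. Over 57 steps of the class, computed alike, that change has a median of +0.8 kcal/mol; its middle eight tenths run from +0.4 kcal/mol to +1.1 kcal/mol: this step lies at the upper edge of that span. The barrier at M06-2X/def2-TZVP with the class's median added came within 0.4 kcal/mol of the barrier at ωB97M-V/def2-TZVP in eight of ten or more of these steps: allow for as much on a next step of the class. For this step too the sum came within the allowance: 30.5 kcal/mol, 0.3 kcal/mol from its barrier at ωB97M-V/def2-TZVP; taken as it is, the barrier at M06-2X/def2-TZVP misses that at ωB97M-V/def2-TZVP by 1.1 kcal/mol; this step is itself among the 57 steps counted.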